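Notes to self on this one: start at the reacting atoms of `N#CC[C:2]#[N+:4][S-:6].C[C:7](C)=[CH:3]C=O>>C[C:7]1(C)[C:2](CC#N)=[N:4][S:6][C@H:3]1C=O`. In the left-hand molecule, C2 carries a cyanomethyl group, a methylene that ends in a cyano group. C2 is triply bonded to N4, N4 carries the formal plus charge, and S6 on the end of the chain carries the formal minus charge and has no other substituent. The reacting chain there is C2, N4, S6; the carbon and nitrogen of the cyano group carry no labels. In the other molecule, C7 carries two methyl groups and no hydrogen, while C3 carries one hydrogen and a formyl group. C7-C3 is the double bond, which puts the formyl carbon directly on one reacting atom and the two methyl carbons directly on the other.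

The step drawn here, read from left to right, is a 1,3-dipolar cycloaddition of a nitrile sulfide to an alkene.

Now the bonds, one at a time. Two bonds form in this step: C2-C7 and S6-C3. So the carbon with the cyanomethyl group goes onto the carbon with the two methyl groups, and the sulfur goes onto the carbon with the formyl group. C7-C3 drops to a single bond. C2-N4 is drawn triple on the left and double on the right. No bond breaks as drawn, and every atom of both molecules stays in the product. The formal charges on N4 and S6 are gone on the right.

The product as drawn holds a five-membered ring with sulfur and nitrogen bonded to each other. Going round it: C7, C2, N4, S6, C3 and back to C7. C7 keeps its two methyl groups and now has C2 and C3 as its other neighbours. C2 keeps the cyanomethyl group and is doubly bonded to N4. C3 keeps its hydrogen and its formyl group, has S6 as a new neighbour, and is the one stereocentre of the product, drawn with a defined configuration. In the transition state of this step, the carbonyl of the formyl group is s-cis to the reacting C7-C3 double bond.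

A bond's progress is the share made of its change in Wiberg bond order from end to end of the path; the energies, electronic, in the gas phase, at B3LYP-D3(BJ)/def2-SVP, count from the complex of the two partners. This step's barrier is 15.2 kcal/mol and its reaction energy -31.5 kcal/mol. The saddle point has C2-C7 at 2.23 Å (bond order 0.30) and S6-C3 at 2.80 Å (bond order 0.20). There the two forming bonds have come 26% of their way on the mean; in its class, 410 steps computed alike, the median is 27% and eight of ten lie between 22% and 32%: this step lies inside that span. Up to a reaction energy of -33.6 kcal/mol, their median, these steps make up the more downhill half, with saddle points at a median of 26%; the other half at 29%: in this class the bonds have come less far at the saddle points of the more downhill steps; this step is of the less downhill half. Three classes, computed alike and ordered by their median reaction energies, each with that median and, behind it, the median of how far the bonds have come at its saddle points: this step's class, 410 steps: -33.6 kcal/mol, 27%; a Wolff rearrangement, 90 steps: -23.2 kcal/mol, 40%; a 1,5-electrocyclisation of a vinyldiazo compound to a 3H-pyrazole, 58 steps: -2.4 kcal/mol, 41%. On a next step of this step's class allow for 5 points to either side of the class's median: eight of ten or more of its steps lie within that; less far the more downhill that next step is. With the geometries unchanged, a better level, ωB97M-V/def2-TZVP, gives this step a reaction energy of -43.6 kcal/mol. At ωB97M-V/def2-TZVP the median reaction energy for this step's class would be about -44 kcal/mol in place of -33.6 kcal/mol. At ωB97M-V/def2-TZVP the median reaction energy for the Wolff rearrangement would be about -33 kcal/mol in place of -23.2 kcal/mol. At ωB97M-V/def2-TZVP the median reaction energy for the 1,5-electrocyclisation of a vinyldiazo compound to a 3H-pyrazole would be about -9 kcal/mol in place of -2.4 kcal/mol.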